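`C[S@:6](=[O:9])[CH:5]1CCC(C#N)(C#N)C[CH2:7]1`

A: The methylsulfinyl group sits on C5, and the neighbouring ring carbon C7 carries H7, as drawn in `C[S@:6](=[O:9])[CH:5]1CCC(C#N)(C#N)C[CH2:7]1>>C[S:6][OH:9].N#CC1(C#N)CC[CH:5]=[CH:7]C1`. Sulfur S6 holds a methyl group and the oxygen O9. The two cyano groups share one ring carbon, and a single methylene lies between that carbon and C7.

B: Which bonds change?

A: H7-O9 forms, H7-C7 breaks and C5-S6 breaks, while C7-C5 rises to a double bond and S6-O9 drops to a single bond.

The step drawn here, read from left to right, is a sulfoxide syn elimination.

B: What could one say from the structures alone?

A: The forecaster pictured one cyclic transition state with electrons flowing around the reacting atoms. It reasoned that bringing the sulfinyl group and H7 into line would cost the relaxed ring a little. The forecaster expected the cyano groups to matter little because they are not conjugated with the forming alkene. The forecaster thought these costs would add only a little to the barrier.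

B: And the far end of the step?

A: The forecaster judged the bonds lost and gained to be close to balance. It thought the new oxygen-hydrogen bond would be modest and that the alkene would gain little extra stabilisation. It expected the products to lie above the reactant in electronic energy.

B: Then set the convention and give the height.

A: Here the level is ωB97M-V/def2-TZVP//B3LYP-D3(BJ)/def2-SVP in the gas phase, energies are told in electronic energy and a barrier is measured from the reactant at its lowest located minimum, save where something else is named. The calculation gives a barrier that comes to 36.6 kcal/mol above the reactant at its lowest located minimum, in electronic energy at ωB97M-V/def2-TZVP//B3LYP-D3(BJ)/def2-SVP in the gas phase. The blind forecast of 26.0 kcal/mol for the barrier in electronic energy above the reactant at its lowest located minimum at ωB97M-V/def2-TZVP//B3LYP-D3(BJ)/def2-SVP in the gas phase was 10.6 kcal/mol too low.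

B: What if the count starts at the reactant end of the path?

A: That start yields a barrier that comes to 36.5 kcal/mol above the minimum at the reactant end of the path, in electronic energy at ωB97M-V/def2-TZVP//B3LYP-D3(BJ)/def2-SVP in the gas phase.

B: And with the geometries kept and the method changed?

A: With the saddle point and the minima on both sides kept as optimised at B3LYP-D3(BJ)/def2-SVP, the barrier in electronic energy above the reactant at its lowest located minimum in the gas phase comes to 25.8 kcal/mol at B3LYP-D3(BJ)/def2-SVP, 27.3 kcal/mol at PBE0-D3(BJ)/def2-SVP, 32.9 kcal/mol at PBE0-D3(BJ)/def2-TZVP, 32.3 kcal/mol at ωB97X-D/6-311+G(d,p) and 36.6 kcal/mol at ωB97M-V/def2-TZVP.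

B: Take those one at a time, against the geometry's own level.

A: From B3LYP-D3(BJ)/def2-SVP to PBE0-D3(BJ)/def2-SVP//B3LYP-D3(BJ)/def2-SVP the barrier, counted from the reactant at its lowest located minimum, rises by 1.5 kcal/mol; both barriers are in electronic energy in the gas phase. Adding the basis of the next entry, from B3LYP-D3(BJ)/def2-SVP to PBE0-D3(BJ)/def2-TZVP//B3LYP-D3(BJ)/def2-SVP the barrier, counted from the reactant at its lowest located minimum, rises by 7.1 kcal/mol; both barriers are in electronic energy in the gas phase. For the third method, from B3LYP-D3(BJ)/def2-SVP to ωB97X-D/6-311+G(d,p)//B3LYP-D3(BJ)/def2-SVP the barrier, counted from the reactant at its lowest located minimum, rises by 6.5 kcal/mol; both barriers are in electronic energy in the gas phase.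

B: Where does the step lead?

A: The path ends with a 12.0 kcal/mol reaction energy between the minima at the two ends of the path, in electronic energy at ωB97M-V/def2-TZVP//B3LYP-D3(BJ)/def2-SVP in the gas phase. The same two ends carry a 3.6 kcal/mol reaction energy between the minima at the two ends of the path, in electronic energy at B3LYP-D3(BJ)/def2-SVP in the gas phase. The two sides show an 18.1 kcal/mol reaction energy between the separate, relaxed molecules of the two sides, in electronic energy at ωB97M-V/def2-TZVP//B3LYP-D3(BJ)/def2-SVP in the gas phase. The blind forecast of 5.0 kcal/mol for the reaction energy in electronic energy between the separate, relaxed molecules of the two sides at ωB97M-V/def2-TZVP//B3LYP-D3(BJ)/def2-SVP in the gas phase was 13.1 kcal/mol too low.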